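`O=[C:4]=[CH:1]Br.C1[CH:5]=[CH:6]1>>O=[C:4]1[C@H:1](Br)[C@H:6]2C[C@@H:5]12`

`O=[C:4]=[CH:1]Cl.C1[CH:5]=[CH:6]1>>O=[C:4]1[C@@H:1](Cl)[C@@H:6]2C[C@H:5]12`

One class holds both reactions shown: taken from left to right as drawn, either one is a [2+2] cycloaddition of a ketene with an alkene to a cyclobutanone.

Same in the bromo member and the chloro member: a ketene, with oxygen on C4 and its second carbon labelled C1, stands beside cyclopropene, whose doubly bonded ring carbons are C5 and C6. So the left-hand side of each reaction holds two separate molecules. The right-hand side holds one, a bicyclic ketone in which the four-membered ring C1, C4, C5, C6 shares the C5-C6 bond with a three-membered ring. Two bonds form, C1-C6 and C4-C5, and none breaks. C1-C4 drops to a single bond, and C5-C6 drops to a single bond. The one changed group is the halogen: bromine in the bromo member, chlorine in the chloro member. It stands on C1 on both sides, directly on an atom whose bonds change, and on the right-hand side C1 is a ring atom joined to C4 and C6.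

Which member has the lower, that is the more negative, reaction energy is said only for differences above 1.0 kcal/mol; a reaction energy is, for both members, the difference between the separate, relaxed molecules of the two sides, left-hand side subtracted from right-hand side; gas phase and electronic energy are common to the four reaction energies; structures are not part of the comparison: reactants and products are those optimised at B3LYP-D3(BJ)/def2-SVP for both levels.

At B3LYP-D3(BJ)/def2-SVP the bromo member shows a reaction energy of -58.7 kcal/mol, the chloro member one of -60.0 kcal/mol, so that the chloro member lies 1.3 kcal/mol lower.

At ωB97M-V/def2-TZVP the reaction energy of the bromo member is -59.6 kcal/mol and that of the chloro member -60.9 kcal/mol: the chloro member is lower in reaction energy by 1.3 kcal/mol.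

Subtracting the bromo member's reaction energy from the chloro member's gives the energy of a formal exchange: the chloro member's reaction forwards, the bromo member's backwards.

Putting ωB97M-V/def2-TZVP in place of B3LYP-D3(BJ)/def2-SVP shifts the bromo member's reaction energy by -0.9 kcal/mol and the chloro member's by -0.9 kcal/mol; the difference is -1.3 kcal/mol both times: unchanged to the tenth.

Within the class (45 counted pairs from 58 reactions), one reaction energy shifts by 0.8 kcal/mol and a pair's difference by 0.4 kcal/mol (median sizes); in eight pairs out of ten the difference changes by 0.7 kcal/mol at most; a lower member can be named at B3LYP-D3(BJ)/def2-SVP in 39 pairs: at ωB97M-V/def2-TZVP the same member is lower in 39, the other in none, and the call is too close in none; that count includes this pair.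

In the case of one more pair from this class, the difference at B3LYP-D3(BJ)/def2-SVP is kept as the estimate at ωB97M-V/def2-TZVP, with 0.7 kcal/mol either way covering eight cases out of ten; the lower member stays the lower in 39 of 39 pairs that can be ranked; for a single reaction energy the median shift is 0.8 kcal/mol, two times the difference's 0.4 kcal/mol or more; the accuracy of either level is not what these counts test.

The rule holds exactly here: the difference is the same to the tenth at both settings; the chloro member stays the lower member, at B3LYP-D3(BJ)/def2-SVP and at ωB97M-V/def2-TZVP.

How often such an estimate holds was counted on some computed cases of the class; for further cases it may hold less often.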